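Student: Looking at `C[C@H]1[C@H](S(C)(=O)=O)[C@@H:5]2[CH:9]=[CH:2][C@H:6]1[N:3]=[N:8]2>>C[C@H]1[C@H](S(C)(=O)=O)[CH:5]=[CH:9][CH:2]=[CH:6]1.[N:3]#[N:8]`, which bonds have to be made and broken, and what barrier does the calculation give?

Tutor: C6-N3 and N8-C5 are the two bonds that break, and no bond forms between atoms that were unbonded in the reactant. The step drawn here, read from left to right, is a retro-Diels-Alder loss of dinitrogen from the bridged adduct of an azine and an alkene or allene. Start with the reactant, `C[C@H]1[C@H](S(C)(=O)=O)[C@@H:5]2[CH:9]=[CH:2][C@H:6]1[N:3]=[N:8]2`. C5 and C6 are its two bridgehead carbons, and three bridges join them. One bridge is the nitrogen pair N8 and N3, joined by a double bond, with N8 on C5 and N3 on C6. Another is the alkene pair C9 and C2, also joined by a double bond, with C9 on C5 and C2 on C6. The third is a saturated two-carbon bridge: its carbon on C5 carries a methylsulfonyl group, and its carbon on C6 carries a methyl group. C5 and C6 each bear one hydrogen. The nitrogen pair departs as `[N:3]#[N:8]`, in which N3-N8 is a triple bond. C5-C9 and C6-C2 each rise to a double bond, and C9-C2 drops to a single bond, which gives the ring diene `C[C@@H]1C=CC=C[C@H]1S(C)(=O)=O`.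

Both barriers count from the reactant at its lowest located minimum, at B3LYP-D3(BJ)/def2-SVP in the gas phase, with geometries and harmonic frequencies of that level; in this class one molecule passes through the saddle point. A barrier with zero-point energy is the electronic barrier plus the change in the energy that vibrations retain at absolute zero. With zero-point energy the barrier of this step reads 4.3 kcal/mol, in electronic energy 6.0 kcal/mol: they differ by the correction, -1.7 kcal/mol. The corrections of 562 counted steps of the class have a median of -1.9 kcal/mol; four fifths lie from -2.0 kcal/mol to -1.7 kcal/mol; the step told here lies at the upper end of that range. Take 1.9 kcal/mol off a further step's electronic barrier to estimate its barrier with zero-point energy; of the class's counted steps at least four in five lay within the margin, 0.2 kcal/mol. Here: 4.1 kcal/mol with the median correction, 4.3 kcal/mol by the calculation: 0.2 kcal/mol apart, inside the margin.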